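A trimethylsilyl group and a trifluoromethyl group sit next to the reacting atoms in the step drawn as `C[Si](C)(C)[C:2]1=[C:5](C(F)(F)F)[CH2:3][C:1](=[O:6])[CH2:9]1>>C[Si](C)(C)[C:2]([C:5](C(F)(F)F)=[CH2:3])=[CH2:9].[C-:1]#[O+:6]`. As drawn, from left to right, this step is a cheletropic loss of carbon monoxide from a cyclic ketone to a diene. The reactant `C[Si](C)(C)[C:2]1=[C:5](C(F)(F)F)[CH2:3][C:1](=[O:6])[CH2:9]1` is a five-membered cyclic ketone. Its carbonyl carbon C1 bears O6 and is bonded to two methylene carbons, C3 and C9. C3 is bonded to C5, which carries the trifluoromethyl group, and C9 is bonded to C2, which carries the trimethylsilyl group. C5 and C2 share the carbon-carbon double bond of the ring. Two bonds break, C3-C1 and C9-C1, and C1 leaves the ring with O6 as carbon monoxide, `[C-:1]#[O+:6]`. C1-O6, a double bond in the ketone, is drawn as a triple bond in that product, with a formal negative charge on C1 and a formal positive charge on O6. C3-C5 rises to a double bond, C2-C9 rises to a double bond, and C5-C2 drops to a single bond. The diene `[CH2:3]=[C:5]([C:2](=[CH2:9])[Si](C)(C)C)C(F)(F)F` has C3 and C9 as its methylene ends and C5 and C2 as its inner carbons. One level serves throughout, B3LYP-D3(BJ)/def2-SVP, and the energies are electronic; as its zero a barrier has the reactant at its lowest located minimum; the geometries are those optimised in the gas phase, and a solvent model enters by single-point energies on them. The barrier of this step is 57.3 kcal/mol in a conductor-like polarizable continuum model of acetonitrile, 59.0 kcal/mol in the SMD (solvation model based on density) continuum model of acetonitrile, a shift of +1.7 kcal/mol with the change of model. Looking at all 453 counted steps of this class, the same change of model shifts the barrier by +1.3 kcal/mol in the median, and by +1.0 kcal/mol to +2.1 kcal/mol in eight of ten; this step is one of the counted; it lies within that span. With a further step of the class in view, add 1.3 kcal/mol to its barrier in the conductor-like model of acetonitrile to estimate the one in the SMD model of acetonitrile; the margin that goes with the estimate is 0.8 kcal/mol (so far does the span reach from its median); the margin tells how well the one model's barrier can stand in for the other's, nothing on either model's accuracy; at 0.8 kcal/mol the margin is over half of the median's 1.3 kcal/mol: the rule says which way the barrier shifts rather than how far. For the step at hand, 57.3 kcal/mol plus 1.3 kcal/mol gives 58.6 kcal/mol, while the SMD model of acetonitrile gives 59.0 kcal/mol; the gap, 0.4 kcal/mol, lies inside the margin; had nothing been added, 1.7 kcal/mol would lie between the two.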